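Question: how high is the barrier for the cycloaddition of `CO[C:5]1=[CH:2][CH:7]=[CH:1]C1` with `C[N:8]=[O:9]`, and what does the number depend on?

Read the structures as drawn. C5 is one end of the four-carbon diene C5, C2, C7, C1 inside a five-membered carbocycle, and it bears a methoxy group. C1, the other end, bears a hydrogen, and both ends are joined to the ring methylene. In the second molecule N8 bears a methyl group and is doubly bonded to O9. The new bonds are C1-N8 and C5-O9, so the product `CO[C@@]12C=C[C@@H](C1)N(C)O2` is bicyclic. The reacting atoms make a ring of six at the exo transition state.

The forecaster reasoned that the methoxy group makes the diene a better donor and that the nitroso group is a strongly electrophilic partner. It reasoned that the polarisations of the two partners suit nitrogen on C1 and oxygen on C5. The ring was thought to lock the diene in the reactive shape, so the climb was expected to be easy. For the reaction energy, the forecaster argued that trading pi bonds for two sigma bonds should release energy, and that the bicyclic frame should take some of it back.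

A convention comes before any number: barriers are counted from the separated molecules; unless something else is named they are given in electronic energy, in the gas phase, at ωB97M-V/def2-TZVP//B3LYP-D3(BJ)/def2-SVP. The saddle point then stands at a barrier of 18.4 kcal/mol in electronic energy above the separated molecules at ωB97M-V/def2-TZVP//B3LYP-D3(BJ)/def2-SVP in the gas phase. The blind forecast of 9.0 kcal/mol for the barrier in electronic energy above the separated molecules at ωB97M-V/def2-TZVP//B3LYP-D3(BJ)/def2-SVP in the gas phase lies 9.4 kcal/mol under the calculated value. The product side is reached with a -20.7 kcal/mol reaction energy in electronic energy between the separate, relaxed molecules of the two sides at ωB97M-V/def2-TZVP//B3LYP-D3(BJ)/def2-SVP in the gas phase. On this energy, the blind forecast of -26.0 kcal/mol for the reaction energy in electronic energy between the separate, relaxed molecules of the two sides at ωB97M-V/def2-TZVP//B3LYP-D3(BJ)/def2-SVP in the gas phase lies 5.3 kcal/mol under the calculated value.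

Now the kind of energy. Zero-point energy is the vibrational energy that a molecule keeps even in its lowest vibrational state. With it the calculation yields a barrier of 20.6 kcal/mol in electronic energy with zero-point energy above the separated molecules at ωB97M-V/def2-TZVP//B3LYP-D3(BJ)/def2-SVP in the gas phase. The thermal terms lead to a barrier of 19.7 kcal/mol in enthalpy above the separated molecules at ωB97M-V/def2-TZVP//B3LYP-D3(BJ)/def2-SVP in the gas phase. Next comes a barrier of 33.3 kcal/mol in free energy (harmonic, 1 atm) above the separated molecules at ωB97M-V/def2-TZVP//B3LYP-D3(BJ)/def2-SVP in the gas phase. Treating the low modes differently leaves a barrier of 33.6 kcal/mol in free energy (low modes after Grimme, 1 atm) above the separated molecules at ωB97M-V/def2-TZVP//B3LYP-D3(BJ)/def2-SVP in the gas phase. A change of standard state brings a barrier of 31.7 kcal/mol in free energy (low modes after Grimme, 1 M) above the separated molecules at ωB97M-V/def2-TZVP//B3LYP-D3(BJ)/def2-SVP in the gas phase.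

Finally the starting point of the count. The two partners form a complex ahead of the saddle point, and from there the same saddle point stands at a barrier of 21.4 kcal/mol in electronic energy above the complex of the two partners at ωB97M-V/def2-TZVP//B3LYP-D3(BJ)/def2-SVP in the gas phase. The corresponding free energy is a barrier of 25.0 kcal/mol in free energy (low modes after Grimme, 1 atm) above the complex of the two partners at ωB97M-V/def2-TZVP//B3LYP-D3(BJ)/def2-SVP in the gas phase.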